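Which bonds change between which atoms in the step below, and what barrier does the calculation give for it? The reaction as drawn is `CCC[C:2]([C-:6](S(C)(=O)=O)[N+:8](C)=[CH2:3])=[O:7]>>CCC[C:2]1=[C:6](S(C)(=O)=O)[N:8](C)[CH2:3][O:7]1`. In the reactant, C6 bears a formal negative charge and carries a methylsulfonyl group, the carbonyl carbon C2 and N8, while N8 bears a formal positive charge and carries a methyl group and a double bond to the methylene carbon C3. C2 carries a propyl chain and the carbonyl oxygen O7. The step drawn here, read from left to right, is a ring closure of an acyl azomethine ylide to a 4-oxazoline. O7 and C3 stand at the two ends of the chain O7, C2, C6, N8, C3. The new bond C3-O7 forms between them. C2-O7 drops to a single bond, N8-C3 drops to a single bond, and C6-C2 rises to a double bond. The formal charges on C6 and N8 are gone. The product `CCCC1=C(S(C)(=O)=O)N(C)CO1` is neutral and holds a new five-membered ring. Counted from the reactant at its lowest located minimum: electronic energies, gas phase, geometries from B3LYP-D3(BJ)/def2-SVP throughout. This step's barrier reads 1.8 kcal/mol at B3LYP-D3(BJ)/def2-SVP and 2.0 kcal/mol at B3LYP-D3(BJ)/def2-TZVP, a move by +0.2 kcal/mol. The moves of 55 steps computed alike in its class have the median -0.4 kcal/mol; eight of ten are found in the span from -1.2 kcal/mol to +0.2 kcal/mol: this step lies at the upper edge of that span. The class's median move is small, -0.4 kcal/mol, so it is the allowance that counts; the class's median added to the barrier at B3LYP-D3(BJ)/def2-SVP estimates the barrier at B3LYP-D3(BJ)/def2-TZVP for a next step computed alike, 0.8 kcal/mol being the allowance: in the class itself that held for eight of ten or more of the steps. Left as it stands, this step's 1.8 kcal/mol at B3LYP-D3(BJ)/def2-SVP lies 0.2 kcal/mol from its barrier at B3LYP-D3(BJ)/def2-TZVP; the class's median added gives a sum of 1.4 kcal/mol, 0.6 kcal/mol away: within the allowance; on this step the median added makes the miss larger, not smaller. The 55 steps counted include this step.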